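In `CC(=O)[N-:4]/[N+:7](C)=[N:3]/C` an acetyl group sits on N4, which carries the formal negative charge. The central N7 carries the formal positive charge and a methyl group, and N3, joined to N7 by a double bond, bears a methyl group too. N7 thus stands in the middle of a chain of three nitrogens. In `C=CC[CH:6]=[CH2:2]` C6 bears an allyl group, and C2 is a bare methylene end of the same double bond.

The step as drawn is `CC(=O)[N-:4]/[N+:7](C)=[N:3]/C.C=CC[CH:6]=[CH2:2]>>C=CC[C@@H:6]1[N:4](C(C)=O)[N:7](C)[N:3](C)[CH2:2]1`. N3-C2 forms and N4-C6 forms. N3-N7 drops to a single bond, and C2-C6 drops to a single bond. The second double bond of the alkene, at the end of the allyl group, carries no label and stands unchanged in the product. The step drawn here, read from left to right, is a 1,3-dipolar cycloaddition of an azimine to an alkene.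

How high is the saddle point between these structures, and does its height stay one number when the starting point or the level changes? Energies are given in electronic energy at ωB97M-V/def2-TZVP//B3LYP-D3(BJ)/def2-SVP in the gas phase, unless something else is named, and a barrier is counted from the separated molecules. The transition state on this path has the endo shape. The step has a barrier of 12.2 kcal/mol in electronic energy above the separated molecules at ωB97M-V/def2-TZVP//B3LYP-D3(BJ)/def2-SVP in the gas phase.

What does a second starting point give? The two partners also form a complex, a minimum at the reactant end of the path. The same saddle point stands at a barrier of 17.6 kcal/mol in electronic energy above the complex of the two partners at ωB97M-V/def2-TZVP//B3LYP-D3(BJ)/def2-SVP in the gas phase.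

How far apart do these two starting points lie at the level that produced the geometries? Counted from the complex of the two partners the barrier in electronic energy at B3LYP-D3(BJ)/def2-SVP in the gas phase is 7.9 kcal/mol higher than counted from the separated molecules. One caution: in a basis of this size each partner borrows the other's basis functions once the two are close, which lowers the complex and the transition state by a few kcal/mol against the separated molecules (basis-set superposition).

What do other levels make of the same structures? Keeping the structures of the saddle point and of the minima on both sides as B3LYP-D3(BJ)/def2-SVP gave them, the barrier in electronic energy above the separated molecules in the gas phase is 6.1 kcal/mol at B3LYP-D3(BJ)/def2-SVP, 10.2 kcal/mol at M06-2X/6-311+G(d,p), 13.1 kcal/mol at M06-2X/def2-TZVP, 13.4 kcal/mol at ωB97X-D/def2-TZVP and 12.2 kcal/mol at ωB97M-V/def2-TZVP. Each of three entries can also be read as a shift against the level of the geometries. First, in electronic energy in the gas phase, the change from B3LYP-D3(BJ)/def2-SVP to M06-2X/6-311+G(d,p)//B3LYP-D3(BJ)/def2-SVP raises the barrier, counted from the separated molecules, by 4.1 kcal/mol. Next, in electronic energy in the gas phase, the change from B3LYP-D3(BJ)/def2-SVP to M06-2X/def2-TZVP//B3LYP-D3(BJ)/def2-SVP raises the barrier, counted from the separated molecules, by 7.1 kcal/mol. Then, in electronic energy in the gas phase, the change from B3LYP-D3(BJ)/def2-SVP to ωB97X-D/def2-TZVP//B3LYP-D3(BJ)/def2-SVP raises the barrier, counted from the separated molecules, by 7.4 kcal/mol.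

Where does the step lead? The product `C=CC[C@H]1CN(C)N(C)N1C(C)=O` holds a five-membered ring of three nitrogens and two carbons, with the allyl group still in place. The step has a reaction energy in electronic energy between the minima at the two ends of the path at B3LYP-D3(BJ)/def2-SVP in the gas phase that comes to -30.9 kcal/mol. The path shows a reaction energy in electronic energy between the minima at the two ends of the path at ωB97M-V/def2-TZVP//B3LYP-D3(BJ)/def2-SVP in the gas phase that comes to -35.2 kcal/mol.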